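Two drawings to read: the first reaction is `C[CH2:11][CH2:3][CH:6](C)[C:13](O)(O)[OH:14]>>O[C:13](O)=[O:14].C[CH:6]=[CH2:3].C[CH3:11]`, and the second reaction is `C[CH2:8][CH2:12][CH2:4][C:2](=O)C=O>>[CH2:4]=[CH2:12].C[CH2:8][C:2](=O)C=O`. Which stands higher, the barrier of the triol that sheds carbonic acid, propene and ethane or the barrier of the keto aldehyde that sheds ethene, and is the answer the same in electronic energy and in free energy?

I start with the first reaction the way I start with any substrate, by walking along the chain. At one end sits a methyl group on C11, a methylene carbon. C11 is joined to C3, a second methylene carbon, and C3 is joined to C6, a methine carbon that carries a methyl branch. C6 is joined to C13, and C13 is the odd carbon of the molecule: besides C6 it bears three hydroxyl groups and nothing else. That makes the molecule a triol with all three hydroxyl groups on one carbon, and that is the name I use for it. Three oxygens on one carbon amount to a carboxylic acid with a molecule of water added. One of the hydroxyl groups carries a label on its oxygen, O14, and I call its hydrogen H14. The chain counts five carbons from the methyl end to C13, and with the branch the molecule holds six.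

On the right of the drawing stand three molecules. C13 leaves with its three oxygens as carbonic acid. C6 and C3 leave as propene, with the methyl branch still on C6. C11 leaves with its methyl group as ethane. Getting there takes six changes of bonding. C13-C6 breaks, C3-C11 breaks and O14-H14 breaks, which cuts the chain in two places and strips the hydrogen from its oxygen. C11-H14 forms, the one new bond between atoms that were apart at the start. C13-O14 rises to a double bond, and there is the carbonyl group of carbonic acid. C6-C3 rises to a double bond, and there is the double bond of propene. H14 passes from O14 to C11. All six changes belong to the same step, and at the transition state the reacting atoms form a ring of six: H14, O14, C13, C6, C3 and C11. At the end there is a carbonyl group and a carbon-carbon double bond that the triol did not have, and the five-carbon chain is gone.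

The second reaction starts from a chain of six carbons with no branch. From the methyl end the walk goes through C8, C12 and C4, three methylene carbons in a row, to C2, a ketone carbon. Next to C2 stands an aldehyde group at the end of the chain. The two carbonyl groups sit on neighbouring carbons, and I call the molecule the keto aldehyde. On the right of the drawing stand two molecules. C4 and C12 leave as ethene. The other product is again a keto aldehyde, with C8 and its methyl group now on C2. C4-C2 breaks and C12-C8 breaks. C8-C2 forms, and C8 thereby takes the place of C4 on C2. C4-C12 rises to a double bond, and there is the double bond of ethene. The reacting atoms form a ring of four at the transition state: C2, C4, C12 and C8. Both carbonyl groups come through untouched, and every hydrogen stays on the carbon that held it at the start.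

Now the two drawings next to each other. Each starts from a molecule of six carbons, and each gives off an alkene: propene in the first reaction, ethene in the second reaction. In each, two carbon-carbon bonds break. The second reaction makes a new carbon-carbon bond, and the first reaction makes a new carbon-hydrogen bond. The first reaction ends with three molecules, the second reaction with two. The ring of reacting atoms in the first reaction holds four carbons, an oxygen and a hydrogen; the one in the second reaction holds four carbons alone. The oxygens of the first reaction sit in hydroxyl groups on one carbon, those of the second reaction in two carbonyl groups on two carbons.

Side by side on the page, in the first reaction a hydrogen is among the atoms whose bonds form or break, in the second reaction none is; both start from one molecule and end as more than one; the two are paired because their electronic barriers lie within 5.0 kcal/mol, their heavy atoms within three, they share no molecule and are not of one class. Every atom in both drawings is formally neutral. The level is ωB97M-V/def2-TZVP on geometries from B3LYP-D3(BJ)/def2-SVP in the gas phase throughout; each barrier is counted from the minimum at the reactant end of the path. Temperature 298.15 K; zero-point and thermal terms from a frequency calculation at B3LYP-D3(BJ)/def2-SVP. The triol comes with its ring of six reacting atoms, the keto aldehyde with its ring of four.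

From electronic energy to free energy, the first reaction's barrier in kcal/mol reads 93.0 (electronic energy), 87.6 (zero-point energy added), 87.6 (enthalpy), 87.6 (free energy, harmonic, 1 atm), 87.7 (free energy, low modes after Grimme, 1 M). For the second reaction, in kcal/mol: 92.2 in electronic energy, 88.6 with zero-point energy, 88.7 as an enthalpy, 89.6 as a free energy (harmonic, 1 atm), 89.0 as a free energy (low modes after Grimme, 1 M).

Moving the standard state from 1 atm to 1 M leaves both free-energy barriers as they are: in each reaction one species goes in and one saddle point comes out. The low modes' treatment after Grimme moves the first reaction's barrier by +0.1 and the second's by -0.6 kcal/mol in the last step, apart from the standard state.

In electronic energy the two barriers lie within 1.0 kcal/mol of each other; in free energy (low modes after Grimme, 1 M) the second reaction's is the higher by 1.3 kcal/mol. Zero-point energy changes the first reaction's barrier less the second's by -1.8, the step to enthalpy by -0.1, the step to free energy by -0.9 and the last step by +0.7 kcal/mol: -2.1 kcal/mol in all, from +0.8 kcal/mol in electronic energy to -1.3 kcal/mol in free energy (low modes after Grimme, 1 M); a plus raises the first reaction's barrier against the second's. The largest of the four parts is that of zero-point energy; among pairs of this kind (a hydrogen at the changing bonds in one reaction alone; both from one molecule to more than one) drawn as this one is, computed alike, in which one step leads at all, it is that step in 81 of every 100; zero-point energy and the last step pull against each other. With zero-point energy the first reaction's barrier changes by -5.4 and the second reaction's by -3.6 kcal/mol: the lower step, by 1.8 kcal/mol, is the first reaction's.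

In the triol, O14-H14 is the bond between oxygen and hydrogen in one of the three hydroxyl groups on C13. In the calculation, the first reaction has fourteen modes above 2,500 cm-1 in the reactant and thirteen at the saddle point; the second has ten and ten; in both the first count equals the number of bonds to hydrogen atoms; the first reaction has one such mode fewer at its saddle point and one bond to hydrogen that breaks, O14-H14; the second reaction has none fewer and none that breaks. Every hydrogen in the two drawings sits on carbon or on oxygen, and the ones on oxygen all belong to the triol. Split into stretches of bonds to hydrogen and everything else, the first reaction's zero-point step has -4.9 from the modes above 2,500 cm-1 and -0.5 kcal/mol from all other modes together, the second's +0.8 and -4.4 kcal/mol: the part of the modes above 2,500 cm-1 is the lower in the first reaction, by 5.7 kcal/mol. Our pair has H14 passing from O14 to C11 in the triol and every hydrogen of the keto aldehyde staying on its carbon: in this pair, as in 82 of 100 of its kind, the lower zero-point step is that of the reaction with a hydrogen among the atoms whose bonds form or break; here every pair of the kind is counted, whichever step leads, and only the two zero-point steps are compared. The modes above 2,500 cm-1 are the stretches of the bonds to hydrogen; in the first reaction the hydrogen whose bond breaks has no such stretch at the saddle point, and that stretch's zero-point energy comes off the barrier; of the 5.7 kcal/mol that the modes above 2,500 cm-1 put between the two zero-point steps, all other modes together take back 3.9 kcal/mol.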